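`CCOC(=O)[C@@H:2]([CH:6]=[CH2:5])[O:8][C:4](OC)=[CH2:1]`

The question is which bonds change in this step and what margin to keep on the computed barrier of a further step of its class. As drawn, C2 carries a hydrogen, an ethyl ester group and the vinyl group C6-C5, and C4 carries a methoxy group: `CCOC(=O)[C@@H:2]([CH:6]=[CH2:5])[O:8][C:4](OC)=[CH2:1]>>CCOC(=O)/[CH:2]=[CH:6]/[CH2:5][CH2:1][C:4](OC)=[O:8]`. As drawn, from left to right, this step is a Claisen-type [3,3]-sigmatropic rearrangement of an allyl vinyl or allyl aryl ether, sulfide or amine. The reactant `[CH2:5]=[CH:6][C@@H:2]([O:8][C:4](=[CH2:1])OC)C(=O)OCC` is an ether: O8 joins C2 to C4, and C4 is bound by a double bond to the methylene end C1. C5 is the methylene end of the vinyl group. The product `CCOC(=O)/[CH:2]=[CH:6]/[CH2:5][CH2:1][C:4](=[O:8])OC` is an open-chain diester, with the ethyl ester group at one end and a methyl ester group at the other. C1-C5 forms, joining the two methylene ends, and O8-C2 breaks. C4-O8 rises to a double bond and C1-C4 drops to a single bond; C4, O8 and the methoxy group make up the methyl ester group of the product. C6-C5 drops to a single bond and C2-C6 rises to a double bond. C2, a stereocentre as drawn in the reactant, is an alkene carbon in the product, with its ester group trans to C5 across C2-C6. As its zero a barrier has the reactant at its lowest located minimum; all barriers rest on electronic energies from B3LYP-D3(BJ)/def2-SVP; the structures are the gas-phase ones throughout, and a solvent model is laid on them in single-point calculations. This step's barrier is 17.5 kcal/mol in the gas phase and 17.6 kcal/mol in a conductor-like polarizable continuum model of toluene: a change of +0.1 kcal/mol. Taking the 2,229 counted steps of the class together, a median shift of -0.6 kcal/mol is found, and a span of -1.1 kcal/mol to -0.1 kcal/mol for eight of ten; this step is one of the counted; it lies above that span. If a further step of this class is in question, take 0.6 kcal/mol off the value in the gas phase, and the result estimates that step's barrier in the conductor-like model of toluene, the margin being 0.5 kcal/mol, the farthest that the span runs from its median; that margin is on the change of medium alone; more than half of the median shift is margin here (0.5 kcal/mol of 0.6 kcal/mol): the direction carries to a further step, the size much less so. Carried out on this step, the rule gives 17.5 kcal/mol less 0.6 kcal/mol, that is 16.9 kcal/mol, beside 17.6 kcal/mol computed in the conductor-like model of toluene, so that 0.7 kcal/mol lies between the two, outside the margin; without the 0.6 kcal/mol of the rule the gap is 0.1 kcal/mol, the smaller of the two: here the 0.6 kcal/mol takes the estimate further off.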